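What is the barrier of the step `C[C:5]#[C:9]C.c1cc(O[BH:3]Oc2ccoc2)co1>>C/[C:5](=[CH:9]\C)[B:3](Oc1ccoc1)Oc1ccoc1`, where does it stand among the steps of its class, and what allowance belongs to a next step of that class? The bonds to be made are C5-B3 and C9-H3, and the bond to be broken is B3-H3. The step drawn here, read from left to right, is a hydroboration of an alkyne by a free monomeric borane, boron and hydrogen adding to one side over four centres. The alkyne is `C[C:5]#[C:9]C`, a chain of four carbons with the triple bond C5-C9 in its middle and one methyl group on each of C5 and C9. The borane is `[BH:3](Oc1ccoc1)Oc1ccoc1`. Its boron atom B3 bears the hydrogen H3 and two oxygen atoms, and each of these oxygens leads on to a furan ring, a five-membered ring of four carbons and one oxygen. The link runs to a ring carbon that has no bond to the ring oxygen. The alkyne reads alike from either end, so boron on either carbon leads to one product. In that product, `C/[CH:9]=[C:5](\C)[B:3](Oc1ccoc1)Oc1ccoc1`, C5-C9 is a double bond; C5 now bears B3 and its methyl group, C9 bears the former H3 and its methyl group, and B3 and H3 stand cis across the double bond. The geometries come from B3LYP-D3(BJ)/def2-SVP; the barriers, electronic energies in the gas phase, count from the separated molecules. This step's barrier reads 19.3 kcal/mol at B3LYP-D3(BJ)/def2-SVP and 24.3 kcal/mol at B3LYP-D3(BJ)/def2-TZVP, a move by +5.0 kcal/mol. Among the 67 steps of its class computed alike the median move is +4.1 kcal/mol; between +3.5 kcal/mol and +5.6 kcal/mol lie eight of ten: this step lies inside that span. A next step of this class computed alike: its barrier at B3LYP-D3(BJ)/def2-SVP plus the class's median, give or take 1.5 kcal/mol, is what to expect at B3LYP-D3(BJ)/def2-TZVP: it held in eight of ten or more of these steps. This step itself: 19.3 kcal/mol at B3LYP-D3(BJ)/def2-SVP against 24.3 kcal/mol at B3LYP-D3(BJ)/def2-TZVP, 5.0 kcal/mol apart; with the median added 23.4 kcal/mol, 0.9 kcal/mol apart: within the allowance. This step is one of the 67 steps counted.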